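Good morning, everyone, and take a look at the board. Start with the bonds to be made and broken in this reaction, `COC[CH2:4][C:3][O:8]C>>COC/[CH:4]=[CH:3]\[O:8]C`: H4-C3 has to be made and H4-C4 has to be broken.

Read the left side with me. C3 is the carbene carbon, and it has two neighbours: O8, which carries a methyl group, and C4. C4 has four neighbours: C3, H4, a second hydrogen and a methylene carbon, and that methylene carbon carries a methoxy group of its own. Now the right side. C3 has three neighbours, namely C4, O8 and the former H4, and C4 has three as well, namely C3, its remaining hydrogen and the same methylene carbon. So the one atom that moves from one carbon to another is H4, and it goes from C4 to its neighbour C3. C4-C3 rises to a double bond. The methoxy group at the other end of the chain is drawn alike on both sides. Keep the two carbons apart in your mind: C3 is the one with the oxygen, C4 the one that starts with two hydrogens. The step drawn here, read from left to right, is a 1,2-shift of hydrogen in a singlet carbene.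

Two conventions, and then we walk along the path. What follows is electronic energy at B3LYP-D3(BJ)/def2-SVP in the gas phase wherever nothing else is named, with each barrier counted from the minimum at the reactant end of the path. Also, by bond order is meant the Wiberg bond order in the IAO basis.

Put your finger on H4, which sits on C4 with C3 next door. At 1% of the stretch of the path in which the bonds change the electronic energy at B3LYP-D3(BJ)/def2-SVP in the gas phase is 3.8 kcal/mol above the minimum at the reactant end of the path, with H4-C3 at 1.88 Å (bond order 0.06), H4-C4 at 1.12 Å (0.86).

Now the top of the climb. Where does the transition state lie? The transition state lies at 55% of the stretch of the path in which the bonds change. How high is that saddle point? The climb comes out as a 21.6 kcal/mol barrier in electronic energy above the minimum at the reactant end of the path at B3LYP-D3(BJ)/def2-SVP in the gas phase. Beside it stands a 22.5 kcal/mol barrier in electronic energy above the minimum at the reactant end of the path at ωB97M-V/def2-TZVP//B3LYP-D3(BJ)/def2-SVP in the gas phase. How far have the bond changes come at the transition state? Judged by how far the bond changes have come at the transition state, 52% on average (under 40% early, over 60% late), the transition state is central; the per cent of the stretch says where it lies on the way, which is another measure. Along the path the bonds change in one stage.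

Now go past the top and look at H4-C3 and H4-C4 once more. At 74% of the stretch of the path in which the bonds change the electronic energy at B3LYP-D3(BJ)/def2-SVP in the gas phase is 15.0 kcal/mol above the minimum at the reactant end of the path, with H4-C3 at 1.21 Å (bond order 0.73), H4-C4 at 1.54 Å (0.19). The point at 74% of that stretch is not the path's end: its energy stands 56.1 kcal/mol above the minimum at the product end of the path. The calculation gives a reaction energy of -41.1 kcal/mol in electronic energy between the minima at the two ends of the path at B3LYP-D3(BJ)/def2-SVP in the gas phase.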